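We start at the board with the reaction as drawn: `[H]/[N:8]=[C:6]1/CCC(C)/[C:5](=[N:1]/[H])[O:3]1>>CC(CC[C:6]([NH2:8])=[O:3])[C:5]#[N:1]`. Of the ring oxygen and the two imine nitrogens beside it, whose charge changes most toward the negative on the way to the transition state?

The reactant is a six-membered ring in which one oxygen joins two imine carbons, each with an exocyclic imine group; the product is an open chain with a cyano group and a primary amide. N8-H1 forms, while N1-H1 and C5-O3 break.

Reactant end of the path, transition state, product end: in that order, the named atoms' IAO charges, at B3LYP-D3(BJ)/def2-SVP, in e: H1 0.24, 0.28, 0.27; N1 -0.47, -0.27, -0.25; C5 0.34, 0.31, 0.12; O3 -0.34, -0.53, -0.50; C6 0.34, 0.39, 0.43; N8 -0.46, -0.58, -0.48.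

O3 is our ring oxygen, the bridge between the two imine carbons, and on the way to the transition state O3 has become more negative by 0.19 e: the largest such shift among the named atoms. N1 is the imine nitrogen on the carbon next to the methyl-bearing carbon, the one that holds H1 in the reactant and becomes the cyano nitrogen, and the largest shift toward positive charge among the named atoms on the way to the transition state is N1's: 0.20 e. Signs left aside, there is more charge on the named atoms at the transition state than at the reactant end of the path or at the product end.

The Wiberg bond orders (IAO basis, at B3LYP-D3(BJ)/def2-SVP) of the bonds that change, again at the reactant end of the path, the transition state and the product end: N8-H1 0.00, 0.17, 0.91; N1-H1 0.90, 0.68, 0.00; C5-O3 0.99, 0.27, 0.00; C5-N1 1.90, 2.41, 2.89; C6-O3 0.98, 1.36, 1.71; C6-N8 1.90, 1.54, 1.22.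

C5-O3 is the ring bond between the oxygen and the carbon that becomes the cyano carbon, N8-H1 the bond from the transferred hydrogen to the nitrogen that becomes the amide nitrogen; we see that of the bonds that form or break, C5-O3, which breaks, has come furthest at the transition state, 73% of its change in bond order, and N8-H1, which forms, least, 19%. Reactant end of the path, transition state, product end: in that order, the sum of the Wiberg orders of the changing bonds that end at one atom: O3 (C5-O3 and C6-O3): 1.97, 1.63, 1.71, the transition state's neither the lowest nor the highest of the three by as much as 0.10; N1 (N1-H1 and C5-N1): 2.80, 3.09, 2.89, the transition state's the highest of the three.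

For this hydrogen transfer through a ring of six reacting atoms, with H1 passing from N1 to N8, the calculation finds a barrier in electronic energy above the minimum at the reactant end of the path at ωB97M-V/def2-TZVP//B3LYP-D3(BJ)/def2-SVP in the gas phase that comes to 54.5 kcal/mol.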